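`COc1ccccc1[CH2:4][c:8]1[n:5][o:9][c:6](=O)[o:1]1`

Notes to self, reading the drawing: an ortho-methoxyphenyl group sits on the methylene carbon C4, the one reacting atom outside the ring. The heterocycle at the other end of that methylene has five ring atoms, two of them carbon, and carries one oxygen outside the ring as a carbonyl. The whole step with its labels: `COc1ccccc1[CH2:4][c:8]1[n:5][o:9][c:6](=O)[o:1]1>>COc1ccccc1[CH2:4][N:5]=[C:8]=[O:1].O=[C:6]=[O:9]`. The step drawn here, read from left to right, is a loss of carbon dioxide from a dioxazolone to an isocyanate (the Lossen type).

The left side is one molecule, `COc1ccccc1[CH2:4][c:8]1[n:5][o:9][c:6](=O)[o:1]1`. C4 is bonded to the ring carbon C8, and going round from C8 the ring atoms are N5, O9, C6 and O1, with O1 closing back onto C8. N5 has no substituent of its own on this side. The right side is two molecules: the isocyanate `COc1ccccc1CN=C=O` and carbon dioxide `O=C=O`.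

C4-N5 is the one new bond. Three bonds break: C4-C8, N5-O9 and C6-O1. Read together, the ring is cut in two places and C4 changes partner: it starts on C8 and ends on N5, its neighbour in the ring. The two ring oxygens part company. O1 stays with C8 in the isocyanate, and C8-O1 rises to a double bond. O9 stays with C6, and O9-C6 rises to a double bond. That C6, with its carbonyl oxygen and O9, is the carbon dioxide on the right. N5 and C8, neighbours in the ring, both end up in the isocyanate, and the methoxyphenyl group comes along on C4.

For both reaction energies the reactant side's energy is taken off the product side's: a difference between the separate, relaxed molecules of the two sides; in this class one molecule becomes two; the geometries, the harmonic frequencies and the energies all come from one level, B3LYP-D3(BJ)/def2-SVP in the gas phase. A correction of -2.3 kcal/mol leads from this step's reaction energy of -39.5 kcal/mol in electronic energy to -41.8 kcal/mol with zero-point energy. Every vibration keeps some energy even at absolute zero, its zero-point energy; one molecule ends as two, so some vibrations have turned into free motion, and the product side holds less zero-point energy. Over all 8,144 computed steps in which one molecule becomes two, whatever their class, none larger than 24 non-hydrogen atoms, -3.8 kcal/mol is the median correction, and from -5.0 kcal/mol to -2.4 kcal/mol lie four in five; a step of an unknown class can go by this: take 3.8 kcal/mol off its electronic reaction energy, give or take 1.4 kcal/mol. Among 256 counted steps of this class the median correction is -2.6 kcal/mol; -2.8 kcal/mol to -2.5 kcal/mol holds four in five; this step's own correction lies over that range. With the class known, take 2.6 kcal/mol off a further step's electronic reaction energy to get the one with zero-point energy, with a margin of 0.2 kcal/mol, that range's farthest reach from its median; it is the correction's spread that the margin measures: how accurate the reaction energy is at this level is another matter. Here the rule by the count of molecules yields -43.3 kcal/mol and the calculation -41.8 kcal/mol: a gap of 1.5 kcal/mol, outside that rule's margin of 1.4 kcal/mol. The class's rule yields -39.5 kcal/mol less 2.6 kcal/mol, that is -42.1 kcal/mol, and leaves 0.3 kcal/mol to the computed -41.8 kcal/mol: outside the class's margin of 0.2 kcal/mol; the nearer estimate is the class's.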